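What exactly is drawn, and what differs? Start with the methyl member: `CCC[C:5](C)([CH3:1])[Se@@:9](C)=[O:3]>>CCC[C:5](C)=[CH2:1].C[Se:9][OH:3]`. C5 carries Se9, C1, a second methyl group and a three-carbon chain, while Se9 carries O3 and a methyl group of its own. As drawn, H1-O3 forms, H1-C1 breaks, C5-Se9 breaks, Se9-O3 drops to a single bond, and C1-C5 rises to a double bond. Se9 leaves with O3 and H1 in the second product.

The other member is `C[Se@:9](=[O:3])[C:5](C)([CH3:1])CCC(F)(F)F`. Its reacting core is drawn alike, and the end of the chain on C5 now carries a trifluoromethyl group in place of the methyl group. Two methylene groups stand between that group and C5, and none of its atoms appears among the bonds that change.

Can a group placed there reach the reacting atoms at all? The forecaster reasoned that the group would stand outside the reacting ring. It reasoned that only an inductive effect through the saturated chain would remain, and that this effect would fade quickly with distance. The forecaster thought that the pull of the trifluoromethyl group would make the hydrogens on C1 slightly more acidic, which would help the proton transfer. It expected the same pull to drain density from C5 and to make O3 less basic. It judged that these two effects should slightly outweigh that help. The forecaster expected the two barriers to come out about the same, with the methyl member slightly below.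

Energies have to answer this, and their terms come first: unless something else is named, an energy here is an electronic energy at ωB97M-V/def2-TZVP on geometries from B3LYP-D3(BJ)/def2-SVP in the gas phase and a barrier is counted from the reactant at its lowest located minimum. On the two barriers, the blind forecast that the two barriers would come out about the same does not hold: the barrier in electronic energy above the reactant at its lowest located minimum at ωB97M-V/def2-TZVP//B3LYP-D3(BJ)/def2-SVP in the gas phase for the trifluoromethyl member, 25.7 kcal/mol, is higher than that for the methyl member, 24.6 kcal/mol. The blind forecast of 0.5 kcal/mol for the gap between the two barriers in electronic energy above the reactant at its lowest located minimum at ωB97M-V/def2-TZVP//B3LYP-D3(BJ)/def2-SVP in the gas phase came out 0.6 kcal/mol too small. Read from one member to the other, the barrier in electronic energy above the reactant at its lowest located minimum at ωB97M-V/def2-TZVP//B3LYP-D3(BJ)/def2-SVP in the gas phase of the methyl member lies 1.1 kcal/mol below that of the trifluoromethyl member.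

What do the two transition states look like, bond by bond? Any talk of how far a bond has come needs a measure: the bond orders are of Wiberg's kind, in the IAO basis, at B3LYP-D3(BJ)/def2-SVP. The changed chain hangs on C5. The bond to ask about next is C5-Se9, and then H1-C1 and H1-O3. Set side by side, the two members are about the same in the mean share of their change in bond order that the three forming and breaking bonds have made, the share of its change in bond order that H1-O3 has made, the share of its change in bond order that H1-C1 has made, the share of its change in bond order that C5-Se9 has made and the synchronicity, all at the transition state.

What of H1 within each member? At the transition state of the methyl member, H1-C1 and H1-O3 are about equally far along, and at the transition state of the trifluoromethyl member, H1-C1 and H1-O3 are about equally far along.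

Where on the path does the saddle point lie? The transition state is central in both members.

And where does the step end? The reaction energy in electronic energy between the separate, relaxed molecules of the two sides at ωB97M-V/def2-TZVP//B3LYP-D3(BJ)/def2-SVP in the gas phase for the trifluoromethyl member, 2.3 kcal/mol, and that for the methyl member, 1.5 kcal/mol, are about the same.

What remains to check is the level used for the geometries. There, the barrier in electronic energy above the reactant at its lowest located minimum at B3LYP-D3(BJ)/def2-SVP in the gas phase for the trifluoromethyl member, 18.1 kcal/mol, is higher than that for the methyl member, 16.7 kcal/mol.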